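`CCOC(=O)[N-:2]/[N+:3](C)=[N:4]/C.Cl[C:8]#[CH:9]>>CCOC(=O)[N:2]1[N:3](C)[N:4](C)[C:8](Cl)=[CH:9]1`

`C/[N:4]=[N+:3](\C)[N-:2]c1c(F)c(F)c(F)c(F)c1F.Cl[C:8]#[CH:9]>>C[N:4]1[N:3](C)[N:2](c2c(F)c(F)c(F)c(F)c2F)[CH:9]=[C:8]1Cl`

The two reactions shown share their class: either one, taken from left to right as drawn, is a 1,3-dipolar cycloaddition of an azimine to an alkyne.

Same in the ethoxycarbonyl member and the pentafluorophenyl member: the alkyne on the left-hand side, with chlorine on C8 and hydrogen on C9, and the azimine unit of N2, N3 and N4, with a methyl group on N3 and another on N4. Left-hand side of each: two separate molecules, the azimine and the alkyne. In the azimine, N3 carries a formal plus charge, N2 a formal minus charge, and N3 is double-bonded to N4. Right-hand side of each: one neutral molecule, a five-membered ring of N2, N3, N4, C8 and C9. Two bonds form, the same pair in each member: N4-C8 and N2-C9. N4-N3 drops to a single bond. C8-C9 is a triple bond on the left-hand side and a double bond on the right-hand side. The formal charges on N2 and N3 are gone. The changed group: ethoxycarbonyl in the ethoxycarbonyl member, joined to N2 through its carbonyl carbon; pentafluorophenyl in the pentafluorophenyl member, joined to N2 through a ring carbon. N2 is one of the atoms whose bonds change, so on each side the group stands on such an atom: a chain atom on the left-hand side, a ring atom bonded to N3 and C9 on the right-hand side.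

The structures of reactants and products were optimised once, at B3LYP-D3(BJ)/def2-SVP, and both levels use them; which member has the lower, that is the more negative, reaction energy is said only for differences above 1.0 kcal/mol; only the level changes; the reaction energies stay electronic and in the gas phase; either member's reaction energy is a difference between the separate, relaxed molecules of the two sides: right-hand side less left-hand side.

At B3LYP-D3(BJ)/def2-SVP the ethoxycarbonyl member shows a reaction energy of -69.6 kcal/mol, the pentafluorophenyl member one of -59.1 kcal/mol; the two differ by 10.5 kcal/mol, with the ethoxycarbonyl member the lower.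

The ethoxycarbonyl member has a reaction energy of -68.4 kcal/mol at ωB97M-V/def2-TZVP, the pentafluorophenyl member one of -58.2 kcal/mol: the ethoxycarbonyl member is lower in reaction energy by 10.2 kcal/mol.

On paper, the pentafluorophenyl member's reaction forwards and the ethoxycarbonyl member's backwards add up to an exchange, whose energy is the pentafluorophenyl member's reaction energy less the ethoxycarbonyl member's.

From B3LYP-D3(BJ)/def2-SVP to ωB97M-V/def2-TZVP, +1.2 kcal/mol is the shift of the ethoxycarbonyl member's reaction energy and +0.9 kcal/mol that of the pentafluorophenyl member's: the difference goes from +10.5 kcal/mol to +10.2 kcal/mol, a change of 0.3 kcal/mol.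

For 570 pairs from 377 reactions of the class, a pair's difference changes by a median of 1.1 kcal/mol, against 1.6 kcal/mol for a reaction energy alone, both as sizes; in eight pairs out of ten the change is 2.0 kcal/mol or less; a lower member is named at B3LYP-D3(BJ)/def2-SVP in 447 pairs; at ωB97M-V/def2-TZVP that member stays lower in 417, gives way in 1, and the call is too close in 29; that count includes this pair.

For a pair of the class that was not counted, take the difference at ωB97M-V/def2-TZVP to be its value at B3LYP-D3(BJ)/def2-SVP: within 2.0 kcal/mol of that value eight times out of ten; the ranking is kept in 417 of 447 ranked pairs; one reaction energy alone shifts by 1.6 kcal/mol in the median, more than the 1.1 kcal/mol of a difference but short of double; what is measured is the change of level, not the error of either level.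

Held against that rule, this pair's difference changes by 0.3 kcal/mol, within the rule's 2.0 kcal/mol; and the ethoxycarbonyl member keeps the lower reaction energy from B3LYP-D3(BJ)/def2-SVP to ωB97M-V/def2-TZVP.

How often such an estimate holds was counted on some computed cases of the class; for further cases it may hold less often.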